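I read the groups off the drawing: `O(C)c1cc(c(Cl)c(c1Cl)-c1ccc2nc(ncc2c1)Nc1c(cc(S(=O)(=O)N)[c:8]c1N(C(C=C)=O)C[CH:2]=[CH2:3])C)OC>>O=S(=O)(c1[c:8]2c(c(c(c1)C)Nc1ncc3cc(ccc3n1)-c1c(Cl)c(cc(OC)c1Cl)OC)N(C(C=C)=O)C[CH:2][CH2:3]2)N`. C8 is the aryl carbon with the open valence. One neighbour of C8 carries the sulfonamide group. The other neighbour carries the amide nitrogen. That nitrogen also bears the acryloyl group and the allyl group. In the allyl group, C3 is the terminal alkene carbon and C2 is the inner one. I commit to the bond changes now: C3-C8 forms, C3-C2 becomes a single bond, and C2 carries the open valence in the product. The change drawn is an attack of an aryl radical on an allyl group that makes a six-membered ring.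

What should the structures alone promise? The forecaster expected a very reactive aryl radical and a strongly exothermic closure. It reasoned that the transition state should be early, with a small intrinsic barrier. The forecaster argued that stretching the tether toward the far alkene carbon would cost some energy. Freezing the rotations of the allyl arm should add a further penalty to the free energy barrier. The forecaster concluded that the forming bond should stay long, slightly tightened by the ring constraint.

Now I check the geometry. In the reactant I find C3-C2 at 1.32 Å at the reactant end of the path. For the transition state I note C3-C8 at 2.35 Å in the transition structure, alongside a C3-C2 distance of 1.34 Å at the saddle. The guess of 2.32 Å for C3-C8 is 0.03 Å shorter than the calculated value. The product has C3-C8 measuring 1.51 Å at the product end of the path, with C3-C2 at 1.49 Å at the product end.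

Next I need the energies. The scale is gas-phase free energy (Grimme's treatment of low modes, 298 K, 1 atm), from the path's first minimum. Both energies and geometries rest on OrbMol v2 (a neural network potential). How high is the step? The calculation yields a barrier that comes to 3.4 kcal/mol. The blind forecast of 9.0 kcal/mol for the barrier lies 5.6 kcal/mol over the calculated value. And the product side? I write down a reaction energy of -37.7 kcal/mol between the path's two minima. The path began from one initial conformer. The potential approximates ωB97M-V/def2-TZVPD.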